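`CC[N+:4](=[CH2:3])[O-:8].C[C:7]#[C:5]Br>>CC[N:4]1[CH2:3][C:5](Br)=[C:7](C)[O:8]1`

`C=CC[N+:4](=[CH2:3])[O-:8].C[C:7]#[C:5]Br>>C=CC[N:4]1[CH2:3][C:5](Br)=[C:7](C)[O:8]1`

One class holds both reactions shown: taken from left to right as drawn, either one is a 1,3-dipolar cycloaddition of a nitrone to an alkyne.

The alkyne is the same in the ethyl member and the allyl member: the triple bond C5-C7, with bromine on C5 and a methyl group on C7. The nitrone core is the same as well: C3 is a methylene carbon double-bonded to N4, N4 carries a formal plus charge, and O8 on N4 carries a formal minus charge. Each left-hand side holds two separate molecules. Each right-hand side holds one, a five-membered ring running N4, C3, C5, C7, O8. That ring has two bonds that the left-hand side lacks: C3-C5 forms, and O8-C7 forms. C3-N4 drops to a single bond. C5-C7, a triple bond on the left-hand side, is a double bond on the right-hand side. Both formal charges are gone. The one change of group is on N4: the ethyl member has an ethyl group there, the allyl member an allyl group. On both sides that group sits directly on N4, an atom whose bond to C3 changes. The allyl group's own carbon-carbon double bond stands one methylene carbon away from N4, drawn alike on both sides.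

Reaction energies are ranked with their signs, the more negative being the lower, and not ranked at 1.0 kcal/mol or less apart; right-hand side less left-hand side, taken between the separate, relaxed molecules of the two sides: that is either member's reaction energy; the same structures, optimised at B3LYP-D3(BJ)/def2-SVP, are used for both kinds of energy, and the harmonic frequencies come from that level; only the kind of energy changes; level and medium stay B3LYP-D3(BJ)/def2-SVP and the gas phase; each free energy is that of ideal gases at 1 atm and 298.15 K; a product that is one molecule has less free motion than the two reactants had, and only the free energy counts that loss of entropy.

The ethyl member's reaction energy in electronic energy amounts to -55.0 kcal/mol, the allyl member's to -56.1 kcal/mol: a difference of 1.1 kcal/mol, and the allyl member lies lower.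

The ethyl member has a reaction energy of -39.2 kcal/mol in free energy, the allyl member one of -40.0 kcal/mol; the two differ by 0.8 kcal/mol: too close to call.

The allyl member's reaction energy less the ethyl member's equals the energy of an exchange on paper, in which the allyl member's reaction runs forwards and the ethyl member's backwards.

The step from electronic energy to free energy changes the reaction energy of the ethyl member by +15.8 kcal/mol and that of the allyl member by +16.1 kcal/mol: the difference goes from -1.1 kcal/mol to -0.8 kcal/mol, a change of 0.3 kcal/mol.

For this class the count runs over 299 pairs, which draw on 305 reactions: the median sizes are 16.8 kcal/mol for the shift of a reaction energy and 0.5 kcal/mol for the change of a difference; in eight pairs out of ten the change stays at 1.1 kcal/mol or less; a lower member is named in electronic energy in 191 pairs; in free energy that member stays lower in 175, gives way in none, and the call is too close in 16; this pair is part of that count.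

Looking ahead to the next pair of this class, the difference in electronic energy serves as the estimate in free energy, to within 1.1 kcal/mol eight times out of ten; the lower member stays the lower in 175 of 191 pairs that can be ranked; the 0.5 kcal/mol of a difference compares with 16.8 kcal/mol for a reaction energy on its own: at least double; the 1.1 kcal/mol reflects how the differences scatter, not how accurate the harmonic treatment is.

Held against that rule, this pair's difference changes by 0.3 kcal/mol, within the rule's 1.1 kcal/mol; and a ranking is possible in electronic energy (the allyl member lower) but not in free energy.

How often such an estimate holds was counted on some computed cases of the class; for further cases it may hold less often.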